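One group changes, and I start there. The methyl member runs as `CS(=O)(=O)[N:4]=[N+:5]=[N-:2].C[CH:7]=[CH2:8]>>CS(=O)(=O)[N:4]1[N:5]=[N:2][C@H:7](C)[CH2:8]1`. The isopropoxy member runs as `CS(=O)(=O)[N:4]=[N+:5]=[N-:2].CC(C)O[CH:7]=[CH2:8]>>CC(C)O[C@H:7]1[N:2]=[N:5][N:4](S(C)(=O)=O)[CH2:8]1`. The molecule `CS(=O)(=O)[N:4]=[N+:5]=[N-:2]` is the same in both. The difference sits on C7: a methyl group in one, an isopropoxy group in the other, bound through its oxygen. C7 is a reacting atom. It gains a bond to N2. Its neighbour C8 is the methylene end, and it gains a bond to N4. So N4-C8 forms, N2-C7 forms, and a ring of five atoms closes: N4, N5, N2, C7, C8. The group stands directly on an atom that gains a bond. I commit to that and write down what is open. What does the swap do to the barrier? Which of the two new bonds differs between the members? Where does charge differ on the reacting atoms?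

The barrier comes first. Unless something else is named, an energy here is an electronic energy at ωB97M-V/def2-TZVP on geometries from B3LYP-D3(BJ)/def2-SVP in the gas phase and a barrier is counted from the separated molecules. In the calculation, going from the methyl member to the isopropoxy member raises the barrier in electronic energy above the separated molecules at ωB97M-V/def2-TZVP//B3LYP-D3(BJ)/def2-SVP in the gas phase by 4.0 kcal/mol, from 19.4 kcal/mol to 23.4 kcal/mol.

Now I go to the two transition states. Charges are IAO charges and bond orders are Wiberg bond orders in the IAO basis, at B3LYP-D3(BJ)/def2-SVP. I place them on the path: the transition state is early in both members. Next the bonds, one at a time. The group stands on C7. The bond to ask about now is N2-C7. How does it compare between the members? In the optimised structures, the two members are about the same in the N2-C7 distance and the charge on N4, all at the transition state. Then N4-C8, the other new bond, on the neighbour of the group. For this bond I find that N4-C8 at the transition state of the isopropoxy member, 2.09 Å, is shorter than that bond at the transition state of the methyl member, 2.18 Å. Inside each member I set the two new bonds side by side. For the methyl member, N4-C8 at the transition state of the methyl member, 2.18 Å, and N2-C7, 2.15 Å, are about the same. For the isopropoxy member, N2-C7 at the transition state of the isopropoxy member, 2.16 Å, is longer than N4-C8, 2.09 Å.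

Now charge, atom by atom. At C7, the atom with the group, the charge on C7 at the transition state of the isopropoxy member, 0.07 e, is more positive than that at the transition state of the methyl member, -0.11 e. At N2, its new neighbour in the ring, the charge on N2 at the transition state of the isopropoxy member, -0.15 e, is more negative than that at the transition state of the methyl member, -0.11 e.

I go to the end of the step. Once the ring is closed, the reaction energy in electronic energy between the separate, relaxed molecules of the two sides at ωB97M-V/def2-TZVP//B3LYP-D3(BJ)/def2-SVP in the gas phase for the methyl member, -31.4 kcal/mol, is lower than that for the isopropoxy member, -28.3 kcal/mol. I take the barriers again, from the geometries' own energies: the barrier in electronic energy above the separated molecules at B3LYP-D3(BJ)/def2-SVP in the gas phase for the methyl member, 12.7 kcal/mol, is lower than that for the isopropoxy member, 14.6 kcal/mol.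

One reacting carbon remains. At C8, the methylene end, the charge on C8 at the transition state of the methyl member, -0.24 e, is more positive than that at the transition state of the isopropoxy member, -0.28 e. Does the charge on C8 go along with the barrier here?

In this pair the lower barrier in electronic energy above the separated molecules at ωB97M-V/def2-TZVP//B3LYP-D3(BJ)/def2-SVP in the gas phase goes with the less negative charge on C8 at the transition state.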